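Question: how high is the barrier for the cycloaddition `CO[c:2]1o[cH:4][cH:7][cH:9]1.COC(=O)[CH:8]=[O:1]>>COC(=O)[C@@H:8]1[C@@:2]2(OC)O[C@H:4]([CH:7]=[CH:9]2)[O:1]1`, how long are the two forming bonds at the saddle point, and where along the way does that saddle point lie?

The forecaster could see the drawn structures, the list of bonds that change, and the level and medium asked for; it could see no energy, no length and no bond order. To fix the names, partner A is `CO[c:2]1[cH:9][cH:7][cH:4]o1`, which bears C2, C4, C7 and C9, and partner B is `COC(=O)[CH:8]=[O:1]`, which bears O1 and C8. As drawn, partner A is a five-membered ring with one ring oxygen, and its methoxy group stands on C2. Partner B has an ester group on C8. C2-C8 forms and C4-O1 forms, and the reacting atoms make a ring of six atoms at the transition state, in the endo arrangement, with the ester carbonyl group s-trans to the reacting C8-O1 double bond. In the product the ring oxygen of partner A bridges C2 and C4, and C9-C7 rises to a double bond, while C8-O1, C2-C9 and C4-C7 drop to single bonds.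

The forecaster reasoned that the methoxy group would make the ring a good donor of electrons and that the ester group would make C8 a strongly electrophilic carbon. It thought O1 a poor nucleophile toward C4, so the carbon-carbon contact was expected to be tight and the carbon-oxygen contact to stay much longer. The forecaster argued that bonding at the carbon bearing the methoxy group should cost something, because the methoxy group would send its donation mostly to the other terminus. From this it expected a moderate barrier. The forecaster judged that such additions should release little energy and that the ring should resist giving up its conjugation, so the saddle point was expected to lie midway.

Now the geometry of the optimised saddle point, which has a single imaginary frequency of 515i cm-1. The carbon-carbon contact comes out as C2-C8 at 1.97 Å at the transition state. On this distance, the forecast of 2.05 Å for C2-C8 came out 0.08 Å too long, which counts as a hit. The carbon-oxygen contact is found as C4-O1 at 1.92 Å. The forecast of 2.40 Å for C4-O1 came out 0.48 Å too long. For scale, the finished bonds are C2-C8 at 1.60 Å at the product end of the path and C4-O1 at 1.46 Å.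

The next question is how the electrons have moved. A word on terms: by bond order is meant the Wiberg bond order in the IAO basis, by charge the IAO charge, at B3LYP-D3(BJ)/def2-SVP. In the computed structure C2-C8 has made 56% of its change in bond order at the transition state, and C4-O1 has made 47% of its change in bond order. The calculation also assigns a synchronicity of 0.91 at the transition state, and partner A has given up 0.36 e of charge at the transition state. Averaged over both, the two forming bonds have made 52% of their change in bond order on average at the transition state. As to the place of the saddle point along the way, the blind forecast that the transition state would be central holds: the saddle point is central.

There remains the energy, and a convention is needed: unless something else is named, an energy here is an electronic energy at ωB97M-V/def2-TZVP on geometries from B3LYP-D3(BJ)/def2-SVP in the gas phase, and a barrier is counted from the separated molecules. Splitting the climb into its parts, the 31.2 kcal/mol of electronic energy to distort partner A, the 15.8 kcal/mol of electronic energy to distort partner B and the electronic interaction energy of -33.1 kcal/mol between them add up to the barrier of 13.9 kcal/mol in electronic energy above the separated molecules at B3LYP-D3(BJ)/def2-SVP in the gas phase. The product side is given by a reaction energy of -5.5 kcal/mol in electronic energy between the separate, relaxed molecules of the two sides at ωB97M-V/def2-TZVP//B3LYP-D3(BJ)/def2-SVP in the gas phase. The answer to the opening question of height is a barrier of 16.4 kcal/mol in electronic energy above the separated molecules at ωB97M-V/def2-TZVP//B3LYP-D3(BJ)/def2-SVP in the gas phase. Against that number, the blind forecast of 17.0 kcal/mol for the barrier in electronic energy above the separated molecules at ωB97M-V/def2-TZVP//B3LYP-D3(BJ)/def2-SVP in the gas phase came out 0.6 kcal/mol too high, which counts as a hit.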